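Let us start at the ring of `CC(=O)Oc1cccc(-[c:3]2[n:2][s:8][c:7](=O)[o:1]2)c1`. C3 carries the benzene ring, whose acetoxy group stands meta to the point of attachment, and C3 is bonded to N2 and O1. C7 carries the carbonyl oxygen and sits between O1 and S8, and S8 is bonded to N2. That makes a ring of five atoms.

Now the whole step on the board: `CC(=O)Oc1cccc(-[c:3]2[n:2][s:8][c:7](=O)[o:1]2)c1>>CC(=O)Oc1cccc([C:3]#[N+:2][S-:8])c1.O=[C:7]=[O:1]`. As drawn, from left to right, this step is a loss of carbon dioxide from a 1,3,4-oxathiazol-2-one to a nitrile sulfide. Reading across, C3-O1 breaks and S8-C7 breaks, and O1 leaves with C7 and its carbonyl oxygen. On the right, C3 and N2 are drawn with a triple bond, and S8 is the terminal atom, with a negative formal charge beside the positive N2.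

How high is the saddle point of this step? How far apart do the two sides lie? And what does each level of theory give for those two numbers? We need to say where the geometries come from. The saddle point and the minima on both sides are optimised at B3LYP-D3(BJ)/def2-SVP, and every other level here is a single point on those geometries. What follows is electronic energy at B3LYP-D3(BJ)/def2-SVP in the gas phase wherever nothing else is named, with each barrier counted from the reactant at its lowest located minimum.

The calculation finds a 34.0 kcal/mol barrier in electronic energy above the reactant at its lowest located minimum at B3LYP-D3(BJ)/def2-SVP in the gas phase. Across the step we write down a reaction energy of 14.8 kcal/mol in electronic energy between the separate, relaxed molecules of the two sides at B3LYP-D3(BJ)/def2-SVP in the gas phase.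

We take the neighbours of the geometry's own level by name. The first on the board shows a 34.2 kcal/mol barrier in electronic energy above the reactant at its lowest located minimum at B3LYP/def2-SVP//B3LYP-D3(BJ)/def2-SVP in the gas phase. For the two sides we have a reaction energy of 9.9 kcal/mol in electronic energy between the separate, relaxed molecules of the two sides at B3LYP/def2-SVP//B3LYP-D3(BJ)/def2-SVP in the gas phase. Set against B3LYP-D3(BJ)/def2-SVP, B3LYP/def2-SVP//B3LYP-D3(BJ)/def2-SVP moves the barrier, counted from the reactant at its lowest located minimum, by 0.2 kcal/mol, which counts as about the same, both in electronic energy in the gas phase.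

Next, another basis set. Here we write a 34.5 kcal/mol barrier in electronic energy above the reactant at its lowest located minimum at B3LYP-D3(BJ)/6-31G(d)//B3LYP-D3(BJ)/def2-SVP in the gas phase. Beside it goes a reaction energy of 15.4 kcal/mol in electronic energy between the separate, relaxed molecules of the two sides at B3LYP-D3(BJ)/6-31G(d)//B3LYP-D3(BJ)/def2-SVP in the gas phase. Set against B3LYP-D3(BJ)/def2-SVP, B3LYP-D3(BJ)/6-31G(d)//B3LYP-D3(BJ)/def2-SVP moves the barrier, counted from the reactant at its lowest located minimum, by 0.5 kcal/mol, which counts as about the same, both in electronic energy in the gas phase.

Now another functional on the geometry's own basis set. On those same geometries we write a 40.1 kcal/mol barrier in electronic energy above the reactant at its lowest located minimum at PBE0-D3(BJ)/def2-SVP//B3LYP-D3(BJ)/def2-SVP in the gas phase. The two sides stand at a reaction energy of 21.7 kcal/mol in electronic energy between the separate, relaxed molecules of the two sides at PBE0-D3(BJ)/def2-SVP//B3LYP-D3(BJ)/def2-SVP in the gas phase. Set against B3LYP-D3(BJ)/def2-SVP, PBE0-D3(BJ)/def2-SVP//B3LYP-D3(BJ)/def2-SVP raises the barrier, counted from the reactant at its lowest located minimum, by 6.1 kcal/mol, both in electronic energy in the gas phase.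

Last come two levels that share one functional and differ in basis set. The first of them has a 38.3 kcal/mol barrier in electronic energy above the reactant at its lowest located minimum at ωB97X-D/6-311+G(d,p)//B3LYP-D3(BJ)/def2-SVP in the gas phase. With it we note a reaction energy of 14.8 kcal/mol in electronic energy between the separate, relaxed molecules of the two sides at ωB97X-D/6-311+G(d,p)//B3LYP-D3(BJ)/def2-SVP in the gas phase. Set against B3LYP-D3(BJ)/def2-SVP, ωB97X-D/6-311+G(d,p)//B3LYP-D3(BJ)/def2-SVP raises the barrier, counted from the reactant at its lowest located minimum, by 4.3 kcal/mol, both in electronic energy in the gas phase.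

The second of them has a 41.0 kcal/mol barrier in electronic energy above the reactant at its lowest located minimum at ωB97X-D/def2-TZVP//B3LYP-D3(BJ)/def2-SVP in the gas phase. We note a reaction energy of 17.1 kcal/mol in electronic energy between the separate, relaxed molecules of the two sides at ωB97X-D/def2-TZVP//B3LYP-D3(BJ)/def2-SVP in the gas phase. Set against B3LYP-D3(BJ)/def2-SVP, ωB97X-D/def2-TZVP//B3LYP-D3(BJ)/def2-SVP raises the barrier, counted from the reactant at its lowest located minimum, by 7.0 kcal/mol, both in electronic energy in the gas phase.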